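Look at the drawing before you look at any energy: `C/[CH:6]=[CH:1]/[CH:4]=[CH:3]/CO.FC(F)C[CH:9]=[O:2]>>C[C@H:6]1[CH:1]=[CH:4][C@@H:3](CO)[C@H:9](CC(F)F)[O:2]1`. What sits on the reacting atoms? On the left you have a chain of four carbons, C6, C1, C4 and C3, with double bonds between C6 and C1 and between C4 and C3. C6 carries a methyl group and C3 carries a hydroxymethyl group. In the second molecule, C9 is the aldehyde carbon, doubly bonded to O2, and next to it stands a methylene carbon that bears the difluoromethyl group.

Which bonds change? C3-C9 forms and C6-O2 forms, so a ring of six atoms closes in the product: C6, C1, C4, C3, C9 and O2. C4-C1 rises to a double bond. C3-C4 drops to a single bond, C1-C6 drops to a single bond and C9-O2 drops to a single bond. As drawn, from left to right, this step is a hetero-Diels-Alder reaction of a diene with a heterodienophile.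

At the saddle point the reacting atoms form a ring of six atoms, and the shape is exo. That saddle point and the minima on both sides were optimised at B3LYP-D3(BJ)/def2-SVP, and each other level you meet is a single point on those geometries. So what is open? How high is the barrier at each level, how far does the number differ from level to level, and what is the reaction energy at each?

One convention comes ahead of any number: unless something else is named, an energy here is an electronic energy at B3LYP-D3(BJ)/def2-SVP in the gas phase and a barrier is counted from the separated molecules.

Take the shifts now and the barriers afterwards. What about B3LYP/def2-SVP? With B3LYP-D3(BJ)/def2-SVP as the reference, B3LYP/def2-SVP//B3LYP-D3(BJ)/def2-SVP gives a barrier, counted from the separated molecules, that is 9.9 kcal/mol higher, in electronic energy in the gas phase. And B3LYP-D3(BJ)/def2-TZVP? With B3LYP-D3(BJ)/def2-SVP as the reference, B3LYP-D3(BJ)/def2-TZVP//B3LYP-D3(BJ)/def2-SVP gives a barrier, counted from the separated molecules, that is 6.3 kcal/mol higher, in electronic energy in the gas phase. And ωB97X-D/def2-SVP? With B3LYP-D3(BJ)/def2-SVP as the reference, ωB97X-D/def2-SVP//B3LYP-D3(BJ)/def2-SVP gives a barrier, counted from the separated molecules, that is 3.7 kcal/mol higher, in electronic energy in the gas phase.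

Now the barriers themselves, in the same order. Your reference is a barrier of 15.3 kcal/mol in electronic energy above the separated molecules at B3LYP-D3(BJ)/def2-SVP in the gas phase. The first single point gives a barrier of 25.2 kcal/mol in electronic energy above the separated molecules at B3LYP/def2-SVP//B3LYP-D3(BJ)/def2-SVP in the gas phase. The second brings you to a barrier of 21.6 kcal/mol in electronic energy above the separated molecules at B3LYP-D3(BJ)/def2-TZVP//B3LYP-D3(BJ)/def2-SVP in the gas phase. The third yields a barrier of 19.0 kcal/mol in electronic energy above the separated molecules at ωB97X-D/def2-SVP//B3LYP-D3(BJ)/def2-SVP in the gas phase.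

What about the two ends of the path? The geometry's own level has a -30.3 kcal/mol reaction energy in electronic energy between the separate, relaxed molecules of the two sides at B3LYP-D3(BJ)/def2-SVP in the gas phase. The first single point on those structures has a -21.0 kcal/mol reaction energy in electronic energy between the separate, relaxed molecules of the two sides at B3LYP/def2-SVP//B3LYP-D3(BJ)/def2-SVP in the gas phase. The second has a -20.8 kcal/mol reaction energy in electronic energy between the separate, relaxed molecules of the two sides at B3LYP-D3(BJ)/def2-TZVP//B3LYP-D3(BJ)/def2-SVP in the gas phase. The third has a -35.6 kcal/mol reaction energy in electronic energy between the separate, relaxed molecules of the two sides at ωB97X-D/def2-SVP//B3LYP-D3(BJ)/def2-SVP in the gas phase. Outside that comparison, ωB97M-V/def2-TZVP, which benchmarks usually find more accurate, gives this step a barrier of 22.9 kcal/mol and a reaction energy of -29.6 kcal/mol on the same geometries.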